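The forecaster reasoned from `O=[C:2]=[N:7]CO.C=[CH:8]C>>C=[C:8](C)[C:2](=O)[NH:7]CO` that a vinylic carbon-hydrogen bond would add across the carbon-nitrogen double bond of an isocyanate. The drawing settles which bonds change: C2-C8 and N7-H8 form, C8-H8 breaks, and N7-C2 drops to a single bond. The reacting atoms C2, C8, H8 and N7 make up a ring of four atoms at the transition state.

How costly should such a step be? The forecaster argued that four-centre hydrogen transfers were intrinsically expensive. It reasoned that a vinylic hydrogen was among the hardest to remove. It assumed that the methyl group on C8 would help only slightly. It thought the hydroxymethyl group on N7 would change little at C2. The forecaster expected the formation of the amide to do little for the barrier. It concluded that the barrier would come from the cost of the four-centre array and the unactivated hydrogen.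

What should the saddle point look like? The forecaster judged C2 strongly electrophilic, and it expected C2-C8 to be substantially formed there. It pictured C8-H8 stretched past the midpoint of the transfer. The forecaster reasoned that breaking C8-H8 was the hard part and that this bond was far along at the saddle point; the transition state should therefore be late.

How high is the climb in the calculation? Energies are given in electronic energy at M06-2X/def2-TZVP//B3LYP-D3(BJ)/def2-SVP in the gas phase, unless something else is named, and a barrier is counted from the separated molecules. Three methods can be set side by side on the same structures: with the saddle point and the minima on both sides kept as optimised at B3LYP-D3(BJ)/def2-SVP, the barrier in electronic energy above the separated molecules in the gas phase comes to 54.2 kcal/mol at B3LYP-D3(BJ)/def2-SVP, 58.1 kcal/mol at ωB97M-V/def2-TZVP and 59.5 kcal/mol at M06-2X/def2-TZVP. The blind forecast of 48.0 kcal/mol for the barrier in electronic energy above the separated molecules at M06-2X/def2-TZVP//B3LYP-D3(BJ)/def2-SVP in the gas phase lies 11.5 kcal/mol under the calculated value.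

What does the shape of the saddle point cost each molecule? Partner A is `C=[CH:8]C`, which bears C8 and H8, and partner B is `O=[C:2]=[N:7]CO`, which bears C2 and N7. On the price of those shapes, the electronic distortion energy of partner A at B3LYP-D3(BJ)/def2-SVP in the gas phase, 26.1 kcal/mol, is smaller than that of partner B, 44.2 kcal/mol. Held in them, the two molecules meet with an electronic interaction energy of -16.2 kcal/mol between the two distorted partners at the transition state at B3LYP-D3(BJ)/def2-SVP in the gas phase.

How long are the changing bonds at the saddle point? The optimised structure has a C2-C8 distance of 1.71 Å at the transition state, and the path ends with a C2-C8 distance of 1.50 Å at the product end of the path. The blind forecast of 2.05 Å for C2-C8 at the transition state is 0.34 Å longer than the calculated value. The bond that breaks comes next, with a C8-H8 distance of 1.10 Å at the reactant end of the path and a C8-H8 distance of 1.24 Å at the transition state. The forecast of 1.40 Å for C8-H8 is 0.16 Å longer than the calculated value. On the receiving side the structure has an N7-H8 distance of 1.58 Å, and the path ends with an N7-H8 distance of 1.01 Å at the product end of the path.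

How much charge has moved across? By bond order is meant the Wiberg bond order in the IAO basis, by charge the IAO charge, at B3LYP-D3(BJ)/def2-SVP. Between the molecules, partner A has given up 0.35 e of charge at the transition state, and partner B has taken up 0.35 e of charge at the transition state. The migrating hydrogen appears as H8 with a charge of 0.13 e at the reactant end of the path and H8 with a charge of 0.28 e at the transition state. The atom that receives it appears as N7 with a charge of -0.34 e at the reactant end of the path and N7 with a charge of -0.45 e at the transition state.

How far has each bond come at the saddle point? The structure carries C2-C8 with a bond order of 0.63, C8-H8 with a bond order of 0.50 and N7-H8 with a bond order of 0.22. The drawn double bond appears as N7-C2 with a bond order of 1.48. Measured along the whole path, C2-C8 stands at 64% of its change in bond order, and C8-H8 stands at 47% of its change in bond order. For the hydrogen's arrival at nitrogen, N7-H8 stands at 25% of its change in bond order. Over the set, the three forming and breaking bonds have made 45% of their change in bond order on average. The blind forecast that the transition state would be late does not hold: the saddle point is central.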